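`C[C:2](=C\O)/[C:6]([OH:5])=[CH:8]\N`

You have two bonds to settle, C2-C8 and C6-C2, and you read their fate off the reaction as drawn: `C[C:2](=C\O)/[C:6]([OH:5])=[CH:8]\N>>[H]/[O+:5]=[C-:6]\[CH:8](N)/[C:2](C)=C/O`. The steps classed with this one are steps that start from one molecule, taken from a public data set and computed anew; they share one pattern of bonds with it: a carbon-carbon bond forms, a carbon-carbon bond breaks, a carbon-oxygen single bond becomes a double bond and a carbon-carbon double bond becomes a single bond. Membership goes by the changing bonds and by which of them share an atom, not by what else the molecule bears; the largest member has 10 non-hydrogen atoms.

What is the molecule at the start? It is an open-chain diene whose two carbon-carbon double bonds flank the single bond C6-C2. C2 carries a methyl group and the double bond to a carbon that bears a hydroxyl group. C6 carries the hydroxyl oxygen O5 and the double bond to C8, and C8 carries one hydrogen and an amino group. What happens at these atoms? C6-C2 breaks and C2-C8 forms, which passes C2 from C6 to the neighbouring carbon C8. At C6, C6-O5 rises to a double bond and C6-C8 drops to a single bond. And at the saddle point? C2, C6 and C8 form a three-membered ring there, and O5 lies outside it. What is new in the product? C8 now bears C2 beside its hydrogen and amino group. C6 has just two neighbours, C8 and O5, and a formal negative charge, while O5, still with its hydrogen, carries a formal positive charge.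

Both barriers count from the minimum at the reactant end of the path, at B3LYP-D3(BJ)/def2-SVP in the gas phase, with geometries and harmonic frequencies of that level; in this class one molecule passes through the saddle point. A barrier with zero-point energy is the electronic barrier plus the change in the energy that vibrations retain at absolute zero. For this step the calculation gives 66.6 kcal/mol in electronic energy and 64.3 kcal/mol with zero-point energy: its correction is -2.3 kcal/mol. -1.9 kcal/mol is the median correction over 65 of the class's steps, and -2.5 kcal/mol to -1.4 kcal/mol holds four in five of them; the step told here lies inside that range. The rule to carry over: electronic barrier less 1.9 kcal/mol gives the barrier with zero-point energy, within 0.6 kcal/mol for at least four in five counted steps. Here: 64.7 kcal/mol with the median correction, 64.3 kcal/mol by the calculation: 0.4 kcal/mol apart, inside the margin.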